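`O=[C:3]1[CH2:5][C:4](F)(F)[CH2:8]1`

The bonds that have to break are C5-C4 and C8-C3, in `O=[C:3]1[CH2:5][C:4](F)(F)[CH2:8]1>>O=[C:3]=[CH2:5].F[C:4](F)=[CH2:8]`. C5-C3 rises to a double bond, and C4-C8 rises to a double bond.

As drawn, from left to right, this step is a [2+2] cycloreversion of a cyclobutanone to a ketene and an alkene.

Which groups stand on the reacting atoms? The ring of `O=[C:3]1[CH2:5][C:4](F)(F)[CH2:8]1` has four atoms. C3 carries the carbonyl oxygen, C4 carries two fluorine atoms, and C5 and C8 are the two methylene groups between them. Each breaking bond joins a methylene group to one of the two substituted ring carbons. C5 stays on C3 in `[CH2:5]=[C:3]=O`, and C8 stays on C4 in `[CH2:8]=[C:4](F)F`. The two breaking bonds have different neighbours, and that opens the question: do C5-C4 and C8-C3 stretch at one pace, or does one go further than the other?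

The stretch starts from a C5-C4 distance of 1.54 Å at the reactant end of the path and a C8-C3 distance of 1.54 Å. The saddle point shows C5-C4 at 2.54 Å and C8-C3 at 1.74 Å at the transition state.

How far has each bond come in electronic terms? For this question, bond orders are Wiberg bond orders in the IAO basis and charges are IAO charges. The calculation has a bond order of 0.26 for C5-C4 at the transition state against a bond order of 0.63 for C8-C3. C5-C4 has covered 73% of the way to its product bond order, while C8-C3 has covered 34% of the way to its product bond order. Along the path C8-C3 lags behind C5-C4.

And the two bonds that end up double? The optimised structure carries a bond order of 1.42 for C5-C3 at the transition state and a bond order of 1.23 for C4-C8.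

What of the charges on the two ends of C5-C4? This pair begins as C5 with a charge of -0.35 e at the reactant end of the path and C4 with a charge of 0.58 e. Then comes C5 with a charge of -0.45 e at the transition state and C4 with a charge of 0.64 e.

How many stages does the path have? Along the path the bonds change in one stage. And where between reactant and product does the saddle point stand? In the calculation, the saddle point is central, with a synchronicity of 0.64 at the transition state.

How high is the climb to this point? Energies are given in electronic energy at B3LYP-D3(BJ)/def2-SVP in the gas phase and a barrier is counted from the reactant at its lowest located minimum, unless something else is named. Four functional and basis set pairs can be set side by side on the same structures. In the calculation, with the saddle point and the minima on both sides kept as optimised at B3LYP-D3(BJ)/def2-SVP, the barrier in electronic energy above the reactant at its lowest located minimum in the gas phase comes to 54.7 kcal/mol at B3LYP-D3(BJ)/def2-SVP, 54.6 kcal/mol at B3LYP-D3(BJ)/6-31G(d), 61.9 kcal/mol at M06-2X/6-31G(d) and 61.2 kcal/mol at ωB97M-V/def2-TZVP.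

Does a continuum medium move the climb? For the polar medium, at B3LYP-D3(BJ)/def2-SVP, in electronic energy, a conductor-like polarizable continuum model of acetonitrile in place of the gas phase lowers the barrier, counted from the reactant at its lowest located minimum, by 1.3 kcal/mol. For the other one, at B3LYP-D3(BJ)/def2-SVP, in electronic energy, the SMD (solvation model based on density) continuum model of toluene in place of the gas phase raises the barrier, counted from the reactant at its lowest located minimum, by 1.1 kcal/mol.

Where does the step end, once the two product molecules have parted? The calculation closes the step with a reaction energy that comes to 29.8 kcal/mol between the separate, relaxed molecules of the two sides, in electronic energy at B3LYP-D3(BJ)/def2-SVP in the gas phase.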